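`CC[S@@:3](=O)[O:2][CH2:8][C:9]#[C:4]C1CC1`

Notes to self on this one. The sulfur S3 carries an ethyl group and an oxo oxygen, and it is a stereocentre as drawn. Its other oxygen, O2, links it to the methylene carbon C8. C8 is joined to C9, and a triple bond ties C9 to C4, which carries a cyclopropyl group. The reaction as drawn: `CC[S@@:3](=O)[O:2][CH2:8][C:9]#[C:4]C1CC1>>CC[S:3](=O)(=[O:2])[C:4](C1CC1)=[C:9]=[CH2:8]`. As drawn, from left to right, this step is a [2,3] rearrangement of a propargyl sulfinate to an allenyl sulfone. The reacting atoms run in a row through the reactant: S3, O2, C8, C9, C4. At the saddle point they form a ring of five atoms. C8-O2 breaks and C4-S3 forms. O2-S3 rises to a double bond, and C9-C8 rises to a double bond. C4-C9, a triple bond in the reactant, is a double bond in the product. What is new in the product is an allene with C9 at its centre: C8 is a terminal methylene, and C4 bears the cyclopropyl group and the sulfone sulfur, with S3 holding two oxo oxygens. Electronic energies in the gas phase, barriers from the reactant at its lowest located minimum; both levels on geometries from B3LYP-D3(BJ)/def2-SVP. At M06-2X/def2-TZVP this step's barrier is 36.9 kcal/mol, at ωB97M-V/def2-TZVP 34.2 kcal/mol: a move by -2.7 kcal/mol. Computed alike, 85 steps of its class show a median move of -2.7 kcal/mol; eight of ten of those steps lie between -3.8 kcal/mol and -1.9 kcal/mol: this step lies inside that span. Take what M06-2X/def2-TZVP gives for the barrier of a next step computed alike, add the class's median, and the result estimates the ωB97M-V/def2-TZVP barrier within an allowance of 1.1 kcal/mol: it held in eight of ten or more of these steps. On this step itself the barrier at M06-2X/def2-TZVP lies 2.7 kcal/mol from the one at ωB97M-V/def2-TZVP; the median added brings it to 34.2 kcal/mol, 0.0 kcal/mol away: within the allowance. This step belongs to the 85 steps counted.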